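In `CC(=O)[C:8]#[N+:2][O-:3].CC(=O)[C:6]#[CH:7]>>CC(=O)[c:8]1[n:2][o:3][cH:7][c:6]1C(C)=O` you have to make two bonds, C8-C6 and O3-C7, and you make them between the ends of two small molecules. The step drawn here, read from left to right, is a 1,3-dipolar cycloaddition of a nitrile oxide to an alkyne.

Start with the left-hand molecule, the nitrile oxide. What do you see along its reacting chain? C8 is joined to N2 by a triple bond and N2 is joined to O3 by a single bond; N2 carries the formal plus charge and O3 the formal minus charge. C8 also bears an acetyl group, a carbonyl carbon with a methyl group on it. Now the alkyne. C6 and C7 are joined by a triple bond; C6 bears a second acetyl group and C7 bears one hydrogen, so this is a terminal alkyne. Which end goes to which? Read the labels: C8 bonds to C6, so the two carbons that carry acetyl groups become neighbours, and O3 bonds to C7, the carbon with the hydrogen. Does any bond break outright? No, none does. C8-N2 goes from the triple bond of the nitrile oxide to a ring bond, and C6-C7 does the same from the triple bond of the alkyne. The product is an isoxazole: a new ring of five atoms, closed by C8-C6 and O3-C7, with an acetyl group on C8, another on C6, and the hydrogen still on C7, while the formal charges on N2 and O3 are gone.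

Geometries from B3LYP-D3(BJ)/def2-SVP; on them electronic energies in the gas phase, barriers from the separated molecules. 12.2 kcal/mol at M06-2X/def2-TZVP, 9.7 kcal/mol at ωB97M-V/def2-TZVP: this step's barrier moves by -2.5 kcal/mol between the two. Of its class 111 steps are computed alike: for them that move has a median of -2.9 kcal/mol, and eight of ten lie between -3.8 kcal/mol and -1.5 kcal/mol: this step lies inside that span. In eight of ten or more of these steps the class's median, added to the barrier at M06-2X/def2-TZVP, gave the barrier at ωB97M-V/def2-TZVP to within 1.4 kcal/mol: on a next step of the class computed alike allow for that much. For this step the sum is 9.3 kcal/mol and the barrier at ωB97M-V/def2-TZVP 9.7 kcal/mol: 0.4 kcal/mol apart, within the allowance; taken as it is, the barrier at M06-2X/def2-TZVP misses that at ωB97M-V/def2-TZVP by 2.5 kcal/mol; this step is one of the 111 steps counted.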